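`C#C[c:7]1[cH:11][n:13][o:12][cH:10]1>>C#C[C:7]#[CH:10].[N+:13]([O-:12])#[CH:11]` and `C[c:5]1o[cH:3][cH:2][c:8]1N>>C[C:5]12O[CH:3]1[CH:2]=[C:8]2N` are two computed reactions that share no molecule; in the order of the drawings they are the first reaction and the second reaction. Do their two barriers keep their order and their distance from each other on the way from electronic energy to free energy?

The first reaction starts from `C#C[c:7]1[cH:11][n:13][o:12][cH:10]1`. This molecule is an isoxazole, a ring of five atoms in which the oxygen O12 and the nitrogen N13 are neighbours. Going round the ring from O12, the atoms are N13, C11, C7 and C10, and C10 closes the ring back to O12. C11 and C10 each carry one hydrogen. C7 carries an ethynyl group, a terminal carbon-carbon triple bond outside the ring that bears no label and is drawn alike on both sides of the arrow. Two ring bonds are cut: C7-C11 breaks, and C10-O12 breaks. No bond is made between atoms that were unbonded at the start. The two cuts divide the ring into two fragments. C7 and C10 stay joined, and in the product `C#C[C:7]#[CH:10]` a triple bond is drawn between them; with the ethynyl group still on C7, this product is butadiyne, a chain of four carbon atoms with two triple bonds. C11, N13 and O12 stay joined in that sequence and make up `[N+:13]([O-:12])#[CH:11]`, a nitrile oxide in which a triple bond is drawn between C11 and N13, N13 bears a formal positive charge and O12 a formal negative one. Neither charge is drawn in the reactant. At the transition state the reacting atoms form a ring of five atoms. At the end no ring is left.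

The second reaction starts from `C[c:5]1o[cH:3][cH:2][c:8]1N`, a furan: a ring of five atoms with one oxygen, which has no label. The oxygen is bonded to C5 on one side and to C3 on the other; C3 is bonded to C2, C2 to C8, and C8 closes the ring at C5. C5 carries a methyl group, C8 an amino group, and C3 and C2 one hydrogen each. A single bond is made: C5-C3 forms across the ring, between the two carbon atoms that flank the oxygen. No bond is cut. With the ring written in alternating bonds, the double bonds lie between C5 and C8 and between C3 and C2. In the product C5-C8 drops to a single bond, C8-C2 rises to a double bond, and C3-C2 drops to a single bond. The product `C[C:5]12O[CH:3]1[CH:2]=[C:8]2N` is bicyclic. C5, the oxygen and C3 make up a ring of three atoms, an epoxide. C5, C3, C2 and C8 make up a ring of four atoms that holds the one double bond. The two rings share the bond between C5 and C3, and the methyl and amino groups sit where they sat at the start.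

Read side by side, both reactants are rings of five atoms with one ring oxygen and two ring carbon atoms that carry hydrogen. The differences are several. The nitrogen of one reactant is a ring member next to the oxygen; that of the other is an amino group outside the ring. The substituents are an ethynyl group in one case, a methyl and an amino group in the other. One reaction cuts two ring bonds, makes none and ends with two open chains; the other makes one bond, cuts none and ends with two fused rings. Formal charges appear in one product set alone. The ring oxygen gives up one carbon neighbour in one case and keeps both in the other. On the count of molecules and the part of hydrogen, the first reaction's one reactant molecule ends as two molecules, the second reaction's stays one; in neither is a hydrogen among the atoms whose bonds form or break.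

Each barrier is counted from the minimum at the reactant end of the path; all stand at ωB97M-V/def2-TZVP on geometries from B3LYP-D3(BJ)/def2-SVP in the gas phase. Temperature 298.15 K; zero-point and thermal terms from the frequencies at B3LYP-D3(BJ)/def2-SVP. From electronic energy to free energy, the first reaction's barrier in kcal/mol reads 99.2, 94.4 (zero-point energy added), 95.4 (enthalpy), 93.4 (free energy, harmonic, 1 atm), 93.5 (free energy, low modes after Grimme, 1 M). From electronic energy to free energy, the second reaction's barrier in kcal/mol reads 96.6, 93.1 (zero-point energy added), 93.3 (enthalpy), 93.8 (free energy, harmonic, 1 atm), 93.2 (free energy, low modes after Grimme, 1 M).

How does the zero-point energy act on each barrier? Zero-point energy shifts the first reaction's barrier by -4.8 kcal/mol and the second reaction's by -3.5 kcal/mol; 1.3 kcal/mol lies between the two steps, and the lower one is the first reaction's. And the step from enthalpy to free energy? In the calculation, going from enthalpy to free energy (harmonic, 1 atm) moves the second reaction's barrier by +0.5 kcal/mol and the first reaction's by -2.0 kcal/mol: the second reaction's step is the higher by 2.5 kcal/mol. Where do the two zero-point steps stand among other computed reactions of their own kind? Among the 1,588 computed reactions in which one molecule ends as more the zero-point step has a median of -4.2 kcal/mol and its first and last tenth at -6.1 kcal/mol and -2.3 kcal/mol: the first reaction's, -4.8 kcal/mol, lies between these two tenths. -3.5 kcal/mol is the second reaction's zero-point step; the 5,363 computed reactions in which one molecule stays one have a median of -2.2 kcal/mol, with the first tenth at -3.9 kcal/mol and the last at -0.9 kcal/mol: it lies between the two tenths. What does the change of standard state add? From 1 atm to 1 M neither free-energy barrier moves: in each reaction one species becomes one saddle point. The opening question can now be taken up. In electronic energy the first reaction's barrier is the higher by 2.6 kcal/mol, in free energy (low modes after Grimme, 1 M) by 0.3 kcal/mol: the gap has shrunk by 2.3 kcal/mol. How common is this ordering of the zero-point steps among such pairs? As in 66 of 100 pairs of this kind, the reaction whose molecule ends as more has the lower zero-point step.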